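What happens, bond by bond, in the step `c12c(c(c(C(/C=C/c3ccccc3)=O)c(OC)c2cco1)O)C[CH:4]=[CH2:5].C1(CCCCC1)[C:7]#[N+:6][O-:3]>>[C:7]1([CH2:5][C@@H:4](Cc2c3c(c(c(C(=O)/C=C/c4ccccc4)c2O)OC)cco3)[O:3][N:6]=1)C1CCCCC1`, and how high is its barrier?

In the substrate, C5 is the methylene carbon of the alkene and bears two hydrogens. C4, joined to C5 by a double bond, carries one hydrogen and a methylene group, and that methylene group ties it to the benzene ring. Next to this attachment the ring bears a hydroxyl group. The same ring also bears a methoxy group and a ketone side chain with a phenyl group, and it is fused to a furan ring. In the cyclohexyl nitrile oxide, C7 carries the cyclohexyl ring and is triply bonded to N6. N6 bears a formal positive charge and O3 a formal negative charge.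

Comparing the two sides of the arrow, C5-C7 forms and C4-O3 forms. C5-C4 becomes single, and C7-N6 drops to a double bond. N6-O3 is drawn single on both sides. The product carries a five-membered ring with one oxygen and one nitrogen in it.

As drawn, the step is a cycloaddition of a nitrile oxide to a terminal alkene.

How high does the barrier lie, and what is the reaction energy?

A neural network potential named OrbMol v2 supplied the coordinates and energies. The potential mimics ωB97M-V/def2-TZVPD. A small network trained on similar steps at the potential's target DFT level corrected both geometries and energies.

How long are the new bonds at the transition state? The computed structure shows C5-C7 of length 2.18 Å and C4-O3 at 2.28 Å at the saddle. For comparison, the computation yields C5-C7 of length 1.51 Å in the path's last minimum and a C4-O3 distance of 1.44 Å at the path's end.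

Bond orders (Wiberg) and charges were taken from GFN2-xTB. What are the bond orders of the new bonds at the transition state, and of C5-C4, C7-N6 and N6-O3? For the new bonds the calculation returns C5-C7 with a bond order of 0.27 in the transition state and C4-O3 with a bond order of 0.19. Beside these, the saddle point has C5-C4 with a bond order of 1.68, C7-N6 with a bond order of 2.09 and N6-O3 with a bond order of 1.37.

Which partner gives up charge to the other? In the calculation, the substrate has given up electron density at the transition state, and the cyclohexyl nitrile oxide has taken up electron density at the saddle point.

Numbers mean gas-phase electronic energy, measured from the separated molecules.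

The calculation gives the step a 12.4 kcal/mol barrier. For the change as a whole, the computed value is a reaction energy that comes to -53.1 kcal/mol, between the separated, relaxed molecules of the two sides. One starting conformer lies behind the barrier.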